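`C/[N:2]=[CH:4]/[C:8]([N+](=O)[O-])=[CH:5]\[O:7][C:6](C)=O>>C[N:2](/[CH:4]=[C:8](/[N+](=O)[O-])[CH:5]=[O:7])[C:6](C)=O`

`C/[N:2]=[CH:4]/[C:8](Br)=[CH:5]\[O:7][C:6](C)=O>>C[N:2](/[CH:4]=[C:8](/Br)[CH:5]=[O:7])[C:6](C)=O`

As drawn, from left to right, either reaction is a 1,5-shift of an acyl group from oxygen to nitrogen.

What stays the same in both reactions is the chain N2, C4, C8, C5, O7, with a methyl group on N2 and an acetyl group on O7. Each reactant is an open-chain imine, double-bonded between N2 and C4, joined through C8 to an enol ester, double-bonded between C8 and C5. C6 is the acetyl carbon, and it carries a methyl group and a carbonyl oxygen. The new bond N2-C6 forms and O7-C6 breaks, so the acetyl group ends up on N2. Along the chain, C4-C8 rises to a double bond and C5-O7 rises to a double bond. N2-C4 drops to a single bond, and so does C8-C5. The one group that is changed stands on C8: a nitro group in the nitro member, a bromine atom in the bromo member. C8 is the middle atom of the chain, bonded to C4 and C5, two bonds from N2 and two from O7. It is at neither end of the bonds that form or break. Each product is an amide at N2, with C4 double-bonded to C8, and an aldehyde at C5, whose oxygen is O7. The nitro group or bromine atom stays on C8.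

The numbers compared are electronic energies in the gas phase; gaps of 1.0 kcal/mol or less are left uncalled; both levels use one set of geometries, optimised at B3LYP-D3(BJ)/def2-SVP; a barrier means, for both members, the height above the reactant at its lowest located minimum. The barriers at B3LYP-D3(BJ)/def2-SVP are 5.0 kcal/mol for the nitro member and 12.5 kcal/mol for the bromo member: the two lie 7.5 kcal/mol apart, and the nitro member has the lower barrier. The nitro member comes to a barrier of 7.9 kcal/mol at ωB97M-V/def2-TZVP, the bromo member to one of 15.1 kcal/mol: the nitro member has the lower barrier, by 7.2 kcal/mol. The barriers move by +2.9 kcal/mol for the nitro member and by +2.6 kcal/mol for the bromo member between B3LYP-D3(BJ)/def2-SVP and ωB97M-V/def2-TZVP; the gap, the bromo member's barrier less the nitro member's, goes from +7.5 kcal/mol to +7.2 kcal/mol: a move of 0.3 kcal/mol. Taking the counted pairs of the class together, 171 pairs of 150 reactions, a single barrier moves by a median of 2.8 kcal/mol, the gap of a pair by a median of 0.5 kcal/mol, signs left aside; eight of ten gaps stay within 1.2 kcal/mol; the order that is called at B3LYP-D3(BJ)/def2-SVP, in 103 pairs, stands at ωB97M-V/def2-TZVP in 93, is turned round in none and is too close to call in 10; this pair is one of those counted. Turning to a further pair of the class, the gap at ωB97M-V/def2-TZVP is usually found within 1.2 kcal/mol of the gap at B3LYP-D3(BJ)/def2-SVP; against a gap's 0.5 kcal/mol, a barrier's own median move is 2.8 kcal/mol: twice as much or more; what is counted is what the change of level does to a pair's gap, not the error of either level. Worked on this pair: a move of 0.3 kcal/mol, within the allowance of 1.2 kcal/mol; and the order stands: the lower barrier is the nitro member's at B3LYP-D3(BJ)/def2-SVP and at ωB97M-V/def2-TZVP.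

How often such an estimate holds was counted on some computed cases of the class; for further cases it may hold less often.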